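`C/[N+:5]([CH2-:3])=[CH:7]\C#N.CC(=O)N[CH:9]=[CH2:6]`

Bonds to make: C7-C6 forms and C3-C9 forms. Nothing is cut outright as drawn. I start there and build outward.

The two molecules are `C/[N+:5]([CH2-:3])=[CH:7]\C#N` and `CC(=O)N[CH:9]=[CH2:6]`. In the one, N5 carries the positive charge and a methyl group. C3 is the methylene end with the negative charge. C7 bears the cyano group. In the other molecule, C9 carries the acetamide nitrogen and C6 is the open methylene end. I pair the atoms as the labels say. C7 goes to C6. C3 goes to C9.

Now I close the ring. C3, N5, C7, C6, C9, and back to C3. That is a five-membered ring in the product `CC(=O)N[C@@H:9]1[CH2:3][N:5](C)[C@@H:7](C#N)[CH2:6]1`. C6-C9 drops to a single bond, and so does N5-C7. The formal charges on N5 and C3 are gone in the product. The acetamide group ends up on C9, next to C3. The cyano group stays on C7, next to N5. Both C7 and C9 are stereocentres in the product as drawn.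

The saddle point found for this step has the exo shape. It was optimised, along with the minima on both sides, at B3LYP-D3(BJ)/def2-SVP in the gas phase. Every other level is a single point on those structures.

What do I want to know? How high is the barrier at the geometry's own level? What does each of the other levels give for it? And by how much does each differ from the starting value?

I fix the convention: unless something else is named, an energy here is an electronic energy at B3LYP-D3(BJ)/def2-SVP in the gas phase, and a barrier is counted from the separated molecules.

For the saddle point as optimised, I get a barrier of 0.4 kcal/mol in electronic energy above the separated molecules at B3LYP-D3(BJ)/def2-SVP in the gas phase.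

I take the same name without its dispersion term next, and there stands a barrier of 8.8 kcal/mol in electronic energy above the separated molecules at B3LYP/def2-SVP//B3LYP-D3(BJ)/def2-SVP in the gas phase.

Then the levels with the other basis set, one by one. I note a barrier of 1.1 kcal/mol in electronic energy above the separated molecules at PBE0-D3(BJ)/def2-TZVP//B3LYP-D3(BJ)/def2-SVP in the gas phase. After that comes a barrier of 2.7 kcal/mol in electronic energy above the separated molecules at ωB97M-V/def2-TZVP//B3LYP-D3(BJ)/def2-SVP in the gas phase. The remaining level yields a barrier of 4.5 kcal/mol in electronic energy above the separated molecules at ωB97X-D/def2-TZVP//B3LYP-D3(BJ)/def2-SVP in the gas phase.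

Now the reaction energies. At the geometry's own level the step has a reaction energy in electronic energy between the separate, relaxed molecules of the two sides at B3LYP-D3(BJ)/def2-SVP in the gas phase that comes to -51.9 kcal/mol. I also write down a reaction energy in electronic energy between the separate, relaxed molecules of the two sides at ωB97M-V/def2-TZVP//B3LYP-D3(BJ)/def2-SVP in the gas phase that comes to -60.4 kcal/mol.

Now the shifts, in the same order of levels. In electronic energy in the gas phase, the change from B3LYP-D3(BJ)/def2-SVP to B3LYP/def2-SVP//B3LYP-D3(BJ)/def2-SVP raises the barrier, counted from the separated molecules, by 8.4 kcal/mol. In electronic energy in the gas phase, the change from B3LYP-D3(BJ)/def2-SVP to PBE0-D3(BJ)/def2-TZVP//B3LYP-D3(BJ)/def2-SVP moves the barrier, counted from the separated molecules, by 0.7 kcal/mol, which counts as about the same. In electronic energy in the gas phase, the change from B3LYP-D3(BJ)/def2-SVP to ωB97M-V/def2-TZVP//B3LYP-D3(BJ)/def2-SVP raises the barrier, counted from the separated molecules, by 2.4 kcal/mol. In electronic energy in the gas phase, the change from B3LYP-D3(BJ)/def2-SVP to ωB97X-D/def2-TZVP//B3LYP-D3(BJ)/def2-SVP raises the barrier, counted from the separated molecules, by 4.1 kcal/mol.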